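What can be read off before any calculation? The chloro member is drawn as `Cc1cccc([C:2]#[N+:4][S-:9])c1.Cl[C:8]#[CH:6]>>Cc1cccc(-[c:2]2[n:4][s:9][c:8](Cl)[cH:6]2)c1`, the hydroxymethyl member as `Cc1cccc([C:2]#[N+:4][S-:9])c1.OC[C:8]#[CH:6]>>Cc1cccc(-[c:2]2[n:4][s:9][c:8](CO)[cH:6]2)c1`. The same partner appears in both, `Cc1cccc([C:2]#[N+:4][S-:9])c1`, with its aryl ring on C2 and a methyl group on that ring. S9 stands at the other end of the chain, bonded to N4. On the alkyne, C6 carries a hydrogen in both members. C8 carries the one group that differs: a chlorine atom in the chloro member, a hydroxymethyl group in the other. Two bonds must form, C2-C6 and S9-C8, and the change sits directly on C8, an atom that gains one of them. The product as drawn holds a five-membered ring.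

What should such a change do? The forecaster pictured the occupied orbital of the sulfur-bearing partner feeding the empty orbital of the alkyne. The forecaster reasoned that chlorine on C8 would pull electron density out of the triple bond and would lower that empty orbital. The forecaster judged that a hydroxymethyl group would not lower it much. The forecaster concluded that the chloro member would have the lower barrier, and it guessed a figure for the gap.

Barriers are counted from the separated molecules; unless something else is named they are given in electronic energy, in the gas phase, at ωB97M-V/def2-TZVP//B3LYP-D3(BJ)/def2-SVP. On the direction of the effect: the blind forecast that the chloro member would have the lower barrier does not hold: the barrier in electronic energy above the separated molecules at ωB97M-V/def2-TZVP//B3LYP-D3(BJ)/def2-SVP in the gas phase for the hydroxymethyl member, 9.5 kcal/mol, is lower than that for the chloro member, 12.4 kcal/mol. The blind forecast of 1.5 kcal/mol for the gap by which the chloro member would lie below the other, both barriers taken in electronic energy above the separated molecules at ωB97M-V/def2-TZVP//B3LYP-D3(BJ)/def2-SVP in the gas phase, came out 4.4 kcal/mol too large. From one member to the other, the barrier in electronic energy above the separated molecules at ωB97M-V/def2-TZVP//B3LYP-D3(BJ)/def2-SVP in the gas phase of the hydroxymethyl member lies 2.9 kcal/mol below that of the chloro member.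

What has to be looked at next is each transition state. Bond orders are Wiberg bond orders in the IAO basis and charges are IAO charges, at B3LYP-D3(BJ)/def2-SVP. The transition state is early in both members. How do the two forming bonds share the work? At the transition state of the chloro member, C2-C6 and S9-C8 are about equally far along. For the evenness of the change in both members, the synchronicity at the transition state of the chloro member, 0.99, is larger than that at the transition state of the hydroxymethyl member, 0.92. What of the overall progress and the carbon ends of the new bonds? The two members are about the same in the mean share of their change in bond order that the two forming bonds have made, the charge on C2 and the charge on C6, all at the transition state.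

The atoms that remain to be examined are those of the S9-C8 bond. C8 bears the group itself, and there the charge on C8 at the transition state of the chloro member, -0.10 e, is more negative than that at the transition state of the hydroxymethyl member, -0.03 e. At its partner atom, the charge on S9 at the transition state of the chloro member, 0.04 e, is more positive than that at the transition state of the hydroxymethyl member, 0.01 e.

Where does the step end? The reaction energy in electronic energy between the separate, relaxed molecules of the two sides at ωB97M-V/def2-TZVP//B3LYP-D3(BJ)/def2-SVP in the gas phase for the hydroxymethyl member, -86.6 kcal/mol, is higher than that for the chloro member, -90.1 kcal/mol.

What do the same two barriers look like at the level used for the geometries? The barrier in electronic energy above the separated molecules at B3LYP-D3(BJ)/def2-SVP in the gas phase for the hydroxymethyl member, 5.4 kcal/mol, is lower than that for the chloro member, 8.5 kcal/mol.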